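`CC[N+:4](=[CH2:1])[O-:7].O=C1OC[CH:8]=[CH:3]1>>CC[N:4]1[CH2:1][C@H:8]2COC(=O)[C@H:3]2[O:7]1`

`COC(=O)C[N+:4](=[CH2:1])[O-:7].O=C1OC[CH:8]=[CH:3]1>>COC(=O)C[N:4]1[CH2:1][C@H:8]2COC(=O)[C@H:3]2[O:7]1`

As drawn, from left to right, either reaction is a 1,3-dipolar cycloaddition of a nitrone to an alkene.

The single change between the two structures lies on N4: the ethyl member carries an ethyl group there, and the (methoxycarbonyl)methyl member carries a methylene that links N4 to a methyl ester group. Everything else in the drawings is shared. Each nitrone has a terminal methylene carbon, C1, double-bonded to N4, which bears the positive formal charge; N4 also holds O7, which bears the negative one. The partner in both reactions is an unsaturated five-membered lactone, whose ring double bond C8-C3 has C3 attached to the carbonyl carbon and C8 attached to the ring methylene. Two bonds form: C1-C8 and O7-C3. C1-N4 drops to a single bond, and C8-C3 drops to a single bond. The varied group stands on N4, an atom at neither end of a new bond but directly next to C1 and O7, which are. The products are fused bicycles: a new five-membered isoxazolidine ring of N4, C1, C8, C3 and O7 shares C8-C3 with the lactone, and N4, now neutral, keeps the ethyl group in the one member and the ester-bearing group in the other.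

The two barriers have one kind of zero: the separated molecules; two barriers that lie 1.0 kcal/mol or less apart count as too close to call; every barrier below is computed at B3LYP-D3(BJ)/def2-SVP in the gas phase; no structure is optimised anew for the other kind of energy: geometries and harmonic frequencies are those of B3LYP-D3(BJ)/def2-SVP; for the free energies every molecule counts as an ideal gas at 1 atm and 298.15 K; from two separated molecules a barrier in free energy also counts the free motion that is lost when the two move as one at the saddle point, which the electronic energy leaves out.

In electronic energy, the ethyl member has a barrier of 7.9 kcal/mol and the (methoxycarbonyl)methyl member one of 4.5 kcal/mol; between the two lies a gap of 3.4 kcal/mol, the (methoxycarbonyl)methyl member being the lower.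

The barriers in free energy are 22.0 kcal/mol for the ethyl member and 19.5 kcal/mol for the (methoxycarbonyl)methyl member; the (methoxycarbonyl)methyl member's is the lower by 2.5 kcal/mol.

The change from electronic energy to free energy moves the ethyl member's barrier by +14.1 kcal/mol and the (methoxycarbonyl)methyl member's by +15.0 kcal/mol; the gap, the (methoxycarbonyl)methyl member's barrier less the ethyl member's, goes from -3.4 kcal/mol to -2.5 kcal/mol: a move of 0.9 kcal/mol.

Among 161 counted pairs that 208 reactions of the class form, 14.5 kcal/mol is the median size of a barrier's move and 0.5 kcal/mol that of a gap's; eight of ten gaps move by 0.8 kcal/mol or less; 97 of the pairs have a gap that is called in electronic energy: in free energy the order is kept in 80 of these, turned round in none and too close to call in 17; this pair is one of those counted.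

Should a further pair of this class come up, what the gap is in electronic energy serves as the estimate in free energy, and 0.8 kcal/mol is what eight of ten keep within; a barrier by itself moves by 14.5 kcal/mol in the median, at least twice as far as a gap (0.5 kcal/mol); these numbers are on the change of the kind of energy alone, not on how true the harmonic treatment is.

Worked on this pair: a move of 0.9 kcal/mol, beyond the 0.8 kcal/mol that eight of ten keep; the (methoxycarbonyl)methyl member has the lower barrier in electronic energy and in free energy alike: the order holds.

How often such an estimate holds was counted on some computed cases of the class; for further cases it may hold less often.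

Outside that comparison, on the same geometries, the more reliable ωB97M-V/def2-TZVP gives electronic barriers of 13.7 kcal/mol for the ethyl member and 11.5 kcal/mol for the (methoxycarbonyl)methyl member.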